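`C[CH:4]=[N+:5]=[N-:7].CC(=O)[C:6]#[CH:9]`

The bonds to be made are C4-C9 and N7-C6, in `C[CH:4]=[N+:5]=[N-:7].CC(=O)[C:6]#[CH:9]>>CC(=O)[C:6]1=[CH:9][C@@H:4](C)[N:5]=[N:7]1`. As drawn, from left to right, this step is a 1,3-dipolar cycloaddition of a diazo compound to an alkyne. Two molecules stand on the left. One is diazoethane, whose chain runs from C4 through N5 to N7: C4 carries a methyl group and one hydrogen, N5 bears the formal positive charge and N7 the formal negative charge. The other is a terminal alkyne and also a methyl ketone, with its acetyl group on C6 and the terminal hydrogen on C9. One molecule stands on the right, a five-membered ring running C4, N5, N7, C6, C9 and carrying no formal charges. C4-N5 drops to a single bond, and C9-C6 drops to a double bond. In the ring, C4 is a stereocentre, drawn as one configuration, and the acetyl group stands on C6, the ring carbon bonded to N7. Both levels are run on one set of geometries, from B3LYP-D3(BJ)/def2-SVP; electronic energies in the gas phase are used throughout; a reaction energy is the difference between the separate, relaxed molecules of the two sides. At B3LYP-D3(BJ)/def2-SVP this step's reaction energy is -60.3 kcal/mol; at ωB97M-V/def2-TZVP it is -62.8 kcal/mol: a shift of -2.5 kcal/mol. Within the class, over 479 counted steps, the same change of level shifts the reaction energy by -2.4 kcal/mol in the median, by -4.2 kcal/mol to -0.6 kcal/mol in eight of ten; among those counted, this step lies inside that span. For a further step in this class, take 2.4 kcal/mol off the value at B3LYP-D3(BJ)/def2-SVP, and the result estimates that step's reaction energy at ωB97M-V/def2-TZVP, with a margin of 1.8 kcal/mol, that span's farthest reach from its median; the margin tells how well the one level can stand in for the other in this class, not how accurate either is. This step by the rule: -60.3 kcal/mol less 2.4 kcal/mol comes to -62.7 kcal/mol; at ωB97M-V/def2-TZVP the calculation gives -62.8 kcal/mol; the difference, 0.1 kcal/mol, is inside the margin.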